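Student: What becomes of this nitrile imine when one of its hydrogens moves, and how high is the path that it takes?

Tutor: Let us take the drawing slowly, atom by atom. Here is the step as drawn: `CC(C)(C)/[C:4](=[CH:9]/[N-:3][N+:8]#[C:2]C)[CH3:5]>>CC(C)(C)[C:4](/[CH:9]=[N:3]\[N:8]=[CH:2]\C)=[CH2:5]`. On the left, C2 is the nitrile carbon. It bears a methyl group and is drawn with a triple bond to N8, which carries the positive formal charge. N8 is joined to N3, which carries the negative formal charge. N3 is joined to C9, a carbon with one hydrogen, and C9 is drawn with a double bond to C4. C4 bears a tert-butyl group and the methyl carbon C5, and H5 is one of the hydrogens on C5.

On the right, C4 still bears the tert-butyl group, but C5 is now a methylene end. C9 is doubly bonded to N3, and C2 carries its methyl group, the former H5 and a double bond to N8. Neither nitrogen has a formal charge there. Reading the two sides against each other, H5-C2 forms and H5-C5 breaks. C5-C4 rises to a double bond, C9-N3 rises to a double bond, and C4-C9 drops to a single bond. N8-C2 is drawn triple on the left and double on the right.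

As drawn, from left to right, this step is a [1,6] shift of hydrogen from a methyl group, cis to the dipole on the far carbon of the vinyl group, to the nitrile carbon of an N-vinyl nitrile imine, giving an azine.

This shift is one of two rival steps of this nitrile imine, and this calculation does not show it to beat the other, ring closure to a 4H-pyrazole.

Now for the numbers, and two conventions come with them. Unless something else is named, barriers are counted from the minimum at the reactant end of the path and given in electronic energy, in the gas phase, at B3LYP-D3(BJ)/def2-SVP. By bond order is meant the Wiberg bond order in the IAO basis.

The moving atom is H5. Look at its two bonds, to C5 and to C2, on the climb: at 28% of the stretch of the path in which the bonds change, the electronic energy at B3LYP-D3(BJ)/def2-SVP in the gas phase is 14.1 kcal/mol above the minimum at the reactant end of the path, with H5-C2 at 1.72 Å (bond order 0.12), H5-C5 at 1.13 Å (0.82).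

Where does the transition state lie? The transition state comes at 52% of the stretch of the path in which the bonds change.

How far have the bond changes come there? Judged by how far the bond changes have come at the transition state, 47% on average (under 40% early, over 60% late), the transition state is central; the per cent of the stretch says where it lies on the way, which is another measure.

How high is that point? The calculation finds a 20.2 kcal/mol barrier at B3LYP-D3(BJ)/def2-SVP in the gas phase, in electronic energy, above the minimum at the reactant end of the path. Beside it stands a 22.5 kcal/mol barrier at ωB97M-V/def2-TZVP//B3LYP-D3(BJ)/def2-SVP in the gas phase, in electronic energy, above the minimum at the reactant end of the path.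

Now return to H5 and its two carbons, C2 and C5: at 52% of the stretch of the path in which the bonds change, the electronic energy at B3LYP-D3(BJ)/def2-SVP in the gas phase is 20.2 kcal/mol above the minimum at the reactant end of the path, with H5-C2 at 1.38 Å (bond order 0.43), H5-C5 at 1.34 Å (0.49).

From the point at 52% of that stretch the energy has 42.4 kcal/mol yet to fall to the minimum at the product end of the path. For the step as drawn, the calculation has a reaction energy of -22.2 kcal/mol at B3LYP-D3(BJ)/def2-SVP in the gas phase, in electronic energy, between the minima at the two ends of the path.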